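`C[C@H](c1ccccc1Cl)[CH:8]=[O+:2][BH-:5](C)C`

Bonds to make and break in this one: H5-C8 forms and B5-H5 breaks, across `C[C@H](c1ccccc1Cl)[CH:8]=[O+:2][BH-:5](C)C>>C[C@H](c1ccccc1Cl)[CH2:8][O:2][B:5](C)C`. As drawn, from left to right, this step is a hydride shift from boron to carbon in the Lewis adduct of a borane and a carbonyl compound.

Reactant, piece by piece. There is one species on the left and one on the right, with no partner coming in. B5 carries four bonds, to two methyl groups, to H5 and to O2, and bears the formal negative charge. O2 bears the formal positive charge, with a single bond to B5 and a double bond to C8. The two formal charges stand on neighbouring atoms, so the molecule is neutral overall. C8 has three neighbours as drawn: O2, its own hydrogen and a stereocentre. That stereocentre is an unlabelled carbon holding a methyl group, one hydrogen and a benzene ring. The ring has its chlorine ortho to the point of attachment. This whole side chain is drawn the same on both sides of the arrow, and none of its bonds is among those that change.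

H5 starts on B5 and ends on C8. C8-O2 drops to a single bond in the same step. O2 and B5 are joined by a single line on both sides of the arrow.

New in the product: C8 is a methylene carbon holding the former H5 and its own hydrogen, O2 is neutral with two single bonds, and B5 is neutral with three bonds, to O2 and the two methyl groups, and has no hydrogen left.

Gas phase, electronic energies, barriers from the reactant at its lowest located minimum; the geometries come from B3LYP-D3(BJ)/def2-SVP. -0.4 kcal/mol: by so much this step's barrier moves from M06-2X/def2-TZVP, 12.2 kcal/mol, to ωB97M-V/def2-TZVP, 11.8 kcal/mol. The class's own record, 30 steps computed alike: a median move of +0.1 kcal/mol, eight of ten from -0.2 kcal/mol to +0.5 kcal/mol: this step lies under the lower end of that span. The class's median move, +0.1 kcal/mol, is small: what counts on a next step of this class computed alike is the allowance: the barrier at M06-2X/def2-TZVP with the median added came within 0.4 kcal/mol of the barrier at ωB97M-V/def2-TZVP in eight of ten or more of these steps. Tried on this step: 12.3 kcal/mol expected, 11.8 kcal/mol found at ωB97M-V/def2-TZVP: off by 0.5 kcal/mol, outside the allowance.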